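`F[C:6]([CH:3]=[CH2:4])=[CH2:8].c1csc([CH:2]=[O:1])c1>>F[C:6]1=[CH:3][CH2:4][C@H:2](c2cccs2)[O:1][CH2:8]1`

`C[C:6]([CH:3]=[CH2:4])=[CH2:8].c1csc([CH:2]=[O:1])c1>>C[C:6]1=[CH:3][CH2:4][C@H:2](c2cccs2)[O:1][CH2:8]1`

The pair shown is made of two reactions of a single class: from left to right as drawn, a hetero-Diels-Alder reaction of a diene with a heterodienophile each time.

A single group separates the two reactions: the fluoro member has a fluorine atom on C6 where the methyl member has a methyl group. On the left-hand side of each stand two molecules. One is a diene, the four-carbon chain C8, C6, C3, C4, with double bonds C6-C8 and C4-C3 and methylene ends at C8 and C4. The other is an aldehyde whose carbon C2 is double-bonded to O1 and carries a thiophene ring. The right-hand side of each is one molecule, a six-membered ring of O1, C8, C6, C3, C4 and C2. Two bonds form in both members: C4-C2 and C8-O1. C4-C3, C6-C8 and C2-O1 each drop to a single bond, and C3-C6 rises to a double bond. The changed group stands on C6 on both sides, an atom whose bonds change. On the left-hand side C6 belongs to the C6-C8 double bond; on the right-hand side it belongs to the C3-C6 double bond. C8, next to C6, carries the new bond C8-O1.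

Two reaction energies within 1.0 kcal/mol of each other are too close to call; otherwise the more negative one is named as the lower; the four reaction energies are electronic energies, computed at B3LYP-D3(BJ)/def2-SVP; in the solvent model no structure is relaxed again: reactants and products stand as optimised in the gas phase; both reaction energies are defined alike: the difference between the separate, relaxed molecules of the two sides, with the left-hand side subtracted.

Taken in the gas phase, the reaction energy is -19.2 kcal/mol in the fluoro member's case and -22.0 kcal/mol in the methyl member's; the difference comes to 2.8 kcal/mol, and the lower value belongs to the methyl member.

The fluoro member has a reaction energy of -16.8 kcal/mol in a conductor-like polarizable continuum model of acetonitrile, the methyl member one of -19.5 kcal/mol: the methyl member is lower in reaction energy by 2.7 kcal/mol.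

Subtracting the fluoro member's reaction energy from the methyl member's gives the energy of a formal exchange: the methyl member's reaction forwards, the fluoro member's backwards.

Putting the conductor-like model of acetonitrile in place of the gas phase shifts the fluoro member's reaction energy by +2.4 kcal/mol and the methyl member's by +2.5 kcal/mol; the difference between the two changes by 0.1 kcal/mol, from -2.8 kcal/mol to -2.7 kcal/mol.

In this class, where 479 pairs of 470 reactions are counted, one reaction energy shifts by 2.1 kcal/mol and a pair's difference by 0.6 kcal/mol (median sizes); in eight pairs out of ten the difference changes by 1.3 kcal/mol at most; for the 337 pairs that can be ranked in the gas phase, the ranking in the conductor-like model of acetonitrile is the same in 318, reversed in 1 and too close to call in 18; that count includes this pair.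

For one more pair from the class, the difference in the gas phase serves as the estimate in the conductor-like model of acetonitrile, to within 1.3 kcal/mol eight times out of ten; of the 337 ranked pairs the ranking survives in 318; one reaction energy alone shifts by 2.1 kcal/mol in the median, at least double the 0.6 kcal/mol of a difference; what is measured is the change of medium, not the error of the continuum model.

This pair's own difference changes by 0.1 kcal/mol between the two settings, within the rule's 1.3 kcal/mol; the methyl member stays the lower member, in the gas phase and in the conductor-like model of acetonitrile.

How often such an estimate holds was counted on some computed cases of the class; for further cases it may hold less often.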